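Exam question: how does the step `FC(F)(F)c1cccc(/[CH:1]=[CH:7]/[O:5][CH2:2][C:8]#[CH:6])c1>>FC(F)(F)c1cccc([C@H:1]([CH:6]=[C:8]=[CH2:2])[CH:7]=[O:5])c1` run from its reactant end to its product end, and what does it cost in energy?

C1 carries the aryl ring with the trifluoromethyl group and is double-bonded to C7. C7 carries O5, O5 is joined to the methylene carbon C2, and C2 is joined to C8, which is triple-bonded to the terminal carbon C6. The atoms C1, C7, O5, C2, C8 and C6 thus form a chain of six atoms, with C1 and C6 at its ends. Reading across the arrow, C1-C6 forms and O5-C2 breaks. C7-O5 rises to a double bond, C1-C7 drops to a single bond, C2-C8 gains double-bond character and C8-C6 drops to a double bond. The step drawn here, read from left to right, is a propargyl Claisen-type [3,3]-sigmatropic rearrangement to an allene.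

From the structures one would expect a single cyclic transition state and no intermediate, so the path should run in one stage. The forecaster reasoned that the aryl ring on C1 would lose some conjugation on the way, which should push the barrier up. It argued that the same ring could delocalize partial charge or radical character at C1, which should help. The forecaster expected the propargylic terminus to be a poorer partner than an allyl terminus, so the barrier should lie somewhat above that of a simple allyl vinyl ether rearrangement. The forecaster thought O5-C2 weaker and more polarizable than the bond being made, so O5-C2 should break ahead of the formation of C1-C6. The forecaster concluded that the transition state would be central, with both bond changes incompletely advanced there.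

Barriers are counted from the minimum at the reactant end of the path; unless something else is named they are given in electronic energy, in the gas phase, at B3LYP-D3(BJ)/def2-SVP. Here by bond order is meant the Wiberg bond order in the IAO basis, by charge the IAO charge.

At C1-C6 and O5-C2, 1% into the stretch of the path in which the bonds change, the electronic energy at B3LYP-D3(BJ)/def2-SVP in the gas phase stands at 14.8 kcal/mol above the minimum at the reactant end of the path; C1-C6 is 2.65 Å long (bond order 0.04), O5-C2 is 1.47 Å long (0.88).

Where does the transition state lie? The transition state lies at 39% of the stretch of the path in which the bonds change. Regarding that position, the blind forecast that the transition state would be central does not hold: judged by how far the bond changes have come at the transition state, 39% on average (under 40% early, over 60% late), the transition state is early; the per cent of the stretch says where it lies on the way, which is another measure.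

How high does the transition state stand? The calculation gives a barrier in electronic energy above the minimum at the reactant end of the path at ωB97M-V/def2-TZVP//B3LYP-D3(BJ)/def2-SVP in the gas phase that comes to 30.5 kcal/mol. Beside it stands a barrier in electronic energy above the minimum at the reactant end of the path at B3LYP-D3(BJ)/def2-SVP in the gas phase that comes to 26.3 kcal/mol. The blind forecast of 30.0 kcal/mol for the barrier in electronic energy above the minimum at the reactant end of the path at B3LYP-D3(BJ)/def2-SVP in the gas phase lies 3.7 kcal/mol over the calculated value.

Do O5-C2 and C1-C6 change together or one after the other? O5-C2 reaches half of its change at 39% of the stretch of the path in which the bonds change, and C1-C6 reaches half of its change at 53% of that stretch. As for the sequence, the blind forecast that O5-C2 would change before C1-C6 along the path has the numbers leaning in its favour: they put O5-C2 ahead, though not by enough on every measure for a firm call. The forecast that the path would run in one stage holds: the path runs in one stage.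

Back at the same two bonds, 97% into the stretch of the path in which the bonds change, the electronic energy at B3LYP-D3(BJ)/def2-SVP in the gas phase stands at 4.2 kcal/mol below the minimum at the reactant end of the path; C1-C6 is 1.59 Å long (bond order 0.91), O5-C2 is 2.44 Å long (0.03). At 97% of that stretch the path is not yet at its end: the energy there lies 15.7 kcal/mol above the minimum at the product end of the path. The step has a reaction energy of -19.9 kcal/mol in electronic energy between the minima at the two ends of the path at B3LYP-D3(BJ)/def2-SVP in the gas phase.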